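Which bonds have to be made and which broken, and between which labelled atoms, in `c1ccc([C:3]#[N+:2][CH2-:4])cc1.NC(=O)[CH:5]=[CH2:9]>>NC(=O)[C@@H:5]1[CH2:4][N:2]=[C:3](c2ccccc2)[CH2:9]1`?

The step drawn here, read from left to right, is a 1,3-dipolar cycloaddition of a nitrile ylide to an alkene.

Start on the left, with the nitrile ylide `[CH2-:4][N+:2]#[C:3]c1ccccc1`. C3 carries the phenyl ring and is triply bonded to N2, which bears a formal positive charge; N2 also holds C4, a methylene end with a formal negative charge. The partner is the alkene `[CH2:9]=[CH:5]C(N)=O`: C5 carries one hydrogen and an amide group, and C9 is a terminal methylene, joined to C5 by the double bond.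

What has to be made? C3-C9 forms, and C4-C5 forms: two new bonds, each joining one end of the ylide to one alkene carbon. What has to be broken? No atom leaves its partner here: C9-C5 drops to a single bond, and the triple bond between C3 and N2 is drawn as a double bond on the right.

And what do you have on the right? The product `NC(=O)[C@@H:5]1[CH2:4][N:2]=[C:3](c2ccccc2)[CH2:9]1`, a neutral molecule with a five-membered ring of C3, C9, C5, C4 and N2. In that ring C5 is a stereocentre, drawn with one defined configuration, and its neighbours C4 and C9 are both methylene carbons.

Reaction energies are differences between the separate, relaxed molecules of the two sides; both levels are run on one set of geometries, from B3LYP-D3(BJ)/def2-SVP; the comparison is of electronic energies in the gas phase.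

For this step the calculation gives a reaction energy of -75.1 kcal/mol at M06-2X/def2-TZVP and of -78.7 kcal/mol at ωB97M-V/def2-TZVP; that is a shift of -3.6 kcal/mol.

In this class, with 262 steps counted, the median shift is -3.8 kcal/mol, with eight of ten between -4.3 kcal/mol and -3.4 kcal/mol; this step is among those counted and lies inside that span.

With a further step of this class in hand, take 3.8 kcal/mol off the value at M06-2X/def2-TZVP, and the result estimates that step's reaction energy at ωB97M-V/def2-TZVP, give or take 0.5 kcal/mol, that span's farthest reach from its median; the margin tells how well the one level can stand in for the other in this class, not how accurate either is.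

For this step the rule yields -75.1 kcal/mol less 3.8 kcal/mol, that is -78.9 kcal/mol, against -78.7 kcal/mol at ωB97M-V/def2-TZVP, 0.2 kcal/mol away, inside the margin.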